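`CC(C)/[CH:3]=[S+:5]/[O-:7].O=[N+]([O-])c1ccc([C:2]#[CH:9])cc1`

The ring of atoms in which the bonds change holds five atoms at the saddle point, C3, S5, O7, C9 and C2, and the step that assembles it is drawn as `CC(C)/[CH:3]=[S+:5]/[O-:7].O=[N+]([O-])c1ccc([C:2]#[CH:9])cc1>>CC(C)[C@H:3]1[S:5][O:7][CH:9]=[C:2]1c1ccc([N+](=O)[O-])cc1`. Three of these atoms come from the sulfine `CC(C)/C=[S+]/[O-]`, and two come from the terminal alkyne `C#Cc1ccc([N+](=O)[O-])cc1`. The step drawn here, read from left to right, is a 1,3-dipolar cycloaddition of a sulfine (a thiocarbonyl oxide) to an alkyne.

In the sulfine, C3 carries one hydrogen atom and an isopropyl group and is joined by a double bond to S5. S5 bears the formal positive charge, and O7, the end of the three-atom chain, bears the formal negative charge. S5 and O7 carry no further substituent. In the alkyne, C2 and C9 are joined by a triple bond. C9 is the terminal carbon and carries one hydrogen atom. C2 carries a benzene ring, and that ring holds a nitro group para to C2.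

Two bonds form. C3-C2 is a new bond between the carbon of the sulfine and the alkyne carbon that bears the benzene ring. O7-C9 is a new bond between the oxygen of the sulfine and the terminal alkyne carbon. No bond among the five atoms breaks as drawn. C3-S5 drops to a single bond, and C2-C9 drops to a double bond. S5-O7 is drawn as a single bond on both sides of the arrow, and neither formal charge remains in the product `CC(C)[C@H]1SOC=C1c1ccc([N+](=O)[O-])cc1`.

The product is a closed cycle that runs from C3 through S5, O7, C9 and C2 and back to C3. In it, C3 is a stereocentre with four different neighbours: its hydrogen atom, the isopropyl group, S5 and C2. C9 keeps its hydrogen atom and stands beside O7. C2 keeps the nitro-substituted benzene ring and stands beside C3. The isopropyl group and the nitro-substituted ring are therefore carried by two neighbouring atoms of the cycle, C3 and C2.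

At B3LYP-D3(BJ)/def2-SVP in the gas phase: electronic energies, counted from the complex of the two partners; a bond's progress is the share made of its change in Wiberg bond order between the path's two ends. 16.3 kcal/mol up to the saddle point, -58.9 kcal/mol from end to end of the path. The saddle point in numbers: C3-C2 2.46 Å (bond order 0.24) and O7-C9 1.89 Å (bond order 0.44). There the two forming bonds have come 31% of their way on the mean; in its class, 405 steps computed alike, the median is 30% and eight of ten lie between 28% and 31%: this step lies at the upper edge of that span, within a point of its end. Of these steps the half with a reaction energy of -57.5 kcal/mol or under has its saddle points at a median of 29%, the other half at 30%: within a point of each other: in this class the two halves do not part; this step is of the more downhill half. Beside two other classes computed alike, from the most downhill on, each with its median reaction energy and the median of how far the bonds have come at its saddle points: this step's own class, 405 steps: -57.5 kcal/mol, 30%; 614 steps of the kind a hetero-Diels-Alder reaction of a diene with a heterodienophile: -15.4 kcal/mol, 43%; 49 steps of the kind a loss of carbon monoxide from a pyrrole-2,3-dione to an imidoylketene: +39.7 kcal/mol, 75%. In this step's class the bonds have come within 2 points of the class's median in eight of ten or more of the steps: so much to allow for on a next step of the class. Oxidised sulfur needs a larger basis than def2-SVP. With the geometries unchanged, a better level, ωB97M-V/def2-TZVP, gives this step a barrier of 25.7 kcal/mol and a reaction energy of -47.8 kcal/mol. At ωB97M-V/def2-TZVP the median reaction energy for this step's class would be about -50 kcal/mol in place of -57.5 kcal/mol. At ωB97M-V/def2-TZVP the median reaction energy for the loss of carbon monoxide from a pyrrole-2,3-dione to an imidoylketene would be about +31 kcal/mol in place of +39.7 kcal/mol.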